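Right, the structures, atom by atom. `C[N+:3](=[CH2:5])[N-:9]C(=O)C(F)(F)F.COC(=O)OC[C:7]#[CH:6]>>COC(=O)OC[C:7]1=[CH:6][CH2:5][N:3](C)[N:9]1C(=O)C(F)(F)F` is what I have in front of me. On the left, N3 carries a methyl group and a double bond to C5, a methylene end. N3 bears the formal positive charge. Its neighbour N9 bears the formal negative charge and the trifluoroacetyl group. In the partner, C6 is the terminal carbon of the triple bond and holds one hydrogen. C7 holds a methylene group, and that methylene leads through oxygen to the methyl carbonate group.

Now I read off what must change. The C5-C6 bond forms. The N9-C7 bond forms. C5-N3 drops to a single bond. C6-C7 drops to a double bond. Counting round the product, I get C7, C6, C5, N3 and N9, so a five-membered ring closes.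

As drawn, from left to right, this step is a 1,3-dipolar cycloaddition of an azomethine imine to an alkyne.

The saddle point and the minima on both sides were optimised at B3LYP-D3(BJ)/def2-SVP. Every other level here is a single point on those geometries. I have three questions. How high is the barrier at the level of the geometries? What do the other levels give for this one saddle point? How far does each of them stand from the first number?

The setting, unless another is named: electronic energy, B3LYP-D3(BJ)/def2-SVP, the gas phase, with a barrier measured from the separated molecules.

I commit to an order and begin at home: the saddle point stands at a 6.2 kcal/mol barrier in electronic energy above the separated molecules at B3LYP-D3(BJ)/def2-SVP in the gas phase. The opening single point gives an 18.4 kcal/mol barrier in electronic energy above the separated molecules at B3LYP/6-31G(d)//B3LYP-D3(BJ)/def2-SVP in the gas phase. Then I take one functional in two basis sets, which brings a 10.1 kcal/mol barrier in electronic energy above the separated molecules at ωB97X-D/def2-SVP//B3LYP-D3(BJ)/def2-SVP in the gas phase and a 13.5 kcal/mol barrier in electronic energy above the separated molecules at ωB97X-D/6-311+G(d,p)//B3LYP-D3(BJ)/def2-SVP in the gas phase. Two levels remain, with one basis set between them, and the saddle point has a 13.1 kcal/mol barrier in electronic energy above the separated molecules at ωB97M-V/def2-TZVP//B3LYP-D3(BJ)/def2-SVP in the gas phase and a 14.3 kcal/mol barrier in electronic energy above the separated molecules at M06-2X/def2-TZVP//B3LYP-D3(BJ)/def2-SVP in the gas phase.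

Now the product end of the step, in the same order. At home, the step carries a -64.4 kcal/mol reaction energy in electronic energy between the separate, relaxed molecules of the two sides at B3LYP-D3(BJ)/def2-SVP in the gas phase. The opening single point gives a -55.7 kcal/mol reaction energy in electronic energy between the separate, relaxed molecules of the two sides at B3LYP/6-31G(d)//B3LYP-D3(BJ)/def2-SVP in the gas phase. The pair that shares a functional brings a -70.4 kcal/mol reaction energy in electronic energy between the separate, relaxed molecules of the two sides at ωB97X-D/def2-SVP//B3LYP-D3(BJ)/def2-SVP in the gas phase and a -62.8 kcal/mol reaction energy in electronic energy between the separate, relaxed molecules of the two sides at ωB97X-D/6-311+G(d,p)//B3LYP-D3(BJ)/def2-SVP in the gas phase. The pair that shares a basis set brings a -62.1 kcal/mol reaction energy in electronic energy between the separate, relaxed molecules of the two sides at ωB97M-V/def2-TZVP//B3LYP-D3(BJ)/def2-SVP in the gas phase and a -58.5 kcal/mol reaction energy in electronic energy between the separate, relaxed molecules of the two sides at M06-2X/def2-TZVP//B3LYP-D3(BJ)/def2-SVP in the gas phase.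

Back to the saddle point for my third question, level by level, each set against the level of the geometries. I begin with the opening single point: in electronic energy in the gas phase, the change from B3LYP-D3(BJ)/def2-SVP to B3LYP/6-31G(d)//B3LYP-D3(BJ)/def2-SVP raises the barrier, counted from the separated molecules, by 12.2 kcal/mol. Next, for the pair that shares a functional, in electronic energy in the gas phase, the change from B3LYP-D3(BJ)/def2-SVP to ωB97X-D/def2-SVP//B3LYP-D3(BJ)/def2-SVP raises the barrier, counted from the separated molecules, by 3.9 kcal/mol. Its partner comes straight after: in electronic energy in the gas phase, the change from B3LYP-D3(BJ)/def2-SVP to ωB97X-D/6-311+G(d,p)//B3LYP-D3(BJ)/def2-SVP raises the barrier, counted from the separated molecules, by 7.3 kcal/mol. Then the pair that shares a basis set: in electronic energy in the gas phase, the change from B3LYP-D3(BJ)/def2-SVP to ωB97M-V/def2-TZVP//B3LYP-D3(BJ)/def2-SVP raises the barrier, counted from the separated molecules, by 6.9 kcal/mol. And to close the round, in electronic energy in the gas phase, the change from B3LYP-D3(BJ)/def2-SVP to M06-2X/def2-TZVP//B3LYP-D3(BJ)/def2-SVP raises the barrier, counted from the separated molecules, by 8.1 kcal/mol.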